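Question: how does `N#C/C(N)=C(/N)C#N` split into `NC#CN` and `N#CC#N`, how high is the barrier, and what does the transition state look like?

The forecaster could see the drawn structures, the list of bonds that change, and the method and medium that were to be used. It could see no energy, no length and no bond order. The labelled reaction is `N#[C:4]/[C:9](N)=[C:6](/N)[C:7]#N>>N[C:9]#[C:6]N.N#[C:4][C:7]#N`. In the reactant the two alkene carbons C9 and C6 each bear an amino group and a cyano group. C4 is the cyano carbon on C9, and C7 is the cyano carbon on C6. The bond C9-C4 breaks, the bond C6-C7 breaks, and C7-C4 forms as the link between the two cyano groups in the dinitrile. The reacting atoms C4, C9, C6 and C7 make up a ring of four atoms at the transition state.

The forecaster mistook the reverse step, in which the C7-C4 single bond adds across the alkyne, for a four-centre addition of one triple bond across another, a pairing that it thought to be thermally forbidden. A symmetric four-membered arrangement should therefore be out of reach. The forecaster expected the amino groups to push electrons toward the alkene carbons and the cyano nitrogens to take up negative charge, and it judged that this help would leave the symmetry problem in place. For that reason the barrier was expected to lie above the range of allowed pericyclic steps. The forecaster argued that the products would be much less stable than the conjugated reactant. From this it concluded that the transition state should be late and should look like the product pair. The new bond between the cyano carbons was expected to be fairly short at the transition state. The breaking bond from C9 to its cyano carbon was expected to be already stretched.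

Now the calculation, starting with the geometry of the four-membered ring. The new bond comes out of the optimised saddle point as C7-C4 measuring 1.67 Å at the transition state, and it ends as C7-C4 measuring 1.38 Å at the product end of the path. On this distance, the blind forecast of 1.90 Å for C7-C4 at the transition state was 0.23 Å too long. The next bond to ask about is the one from C9 to its cyano carbon. It starts as C9-C4 measuring 1.43 Å at the reactant end of the path, and the saddle point has C9-C4 measuring 1.46 Å at the transition state. The forecast of 2.10 Å for C9-C4 was 0.64 Å too long. The other cyano group behaves differently: C6-C7 at the transition state, 2.25 Å, is longer than C9-C4, 1.46 Å.

How far has each bond come in electronic terms? Here the charges are IAO charges and the bond orders are of Wiberg's kind, in the IAO basis. By this count C6-C7 has made 84% of its change in bond order at the transition state, and C7-C4 has made 60% of its change in bond order. For the third bond, C9-C4 has made 7% of its change in bond order. The alkene bond shows a C6-C9 bond order of 1.40. The motion across the saddle point has a single imaginary frequency of 574i cm-1, and within that mode C6-C7 makes up 70% of the stretching of the three forming and breaking bonds in the imaginary mode. As for the course of the whole event, the path runs in two stages through a single transition state, with no minimum between them. Over all three bonds, the three forming and breaking bonds have made 51% of their change in bond order on average at the transition state. Regarding the place of the saddle point on the path, the blind forecast that the transition state would be late does not hold: this is a central transition state.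

What remains is the height of the climb. For the energies, barriers are counted from the minimum at the reactant end of the path; unless something else is named they are given in electronic energy, in the gas phase, at B3LYP-D3(BJ)/def2-SVP. The two ends of the path are separated by a 52.7 kcal/mol reaction energy in electronic energy between the minima at the two ends of the path at B3LYP-D3(BJ)/def2-SVP in the gas phase. The splitting itself has to pass a 92.5 kcal/mol barrier in electronic energy above the minimum at the reactant end of the path at B3LYP-D3(BJ)/def2-SVP in the gas phase. Against that value, the blind forecast of 85.0 kcal/mol for the barrier in electronic energy above the minimum at the reactant end of the path at B3LYP-D3(BJ)/def2-SVP in the gas phase was 7.5 kcal/mol too low.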